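A: What the forecaster could see was the drawn reaction, `C[O:8][CH2:3][CH:2]=[C:6]=[NH:1]>>[H]/[N:1]=[C:6](/[O:8]C)[CH:2]=[CH2:3]`, the list of bonds that change and the setting of the calculation. What it could not see was any computed length, bond order or energy.

B: What do the drawings alone say?

A: In the reactant `C[O:8][CH2:3][CH:2]=[C:6]=[NH:1]` the methoxy oxygen O8 is bonded to the methylene carbon C3. In the product `[H]/[N:1]=[C:6](\[CH:2]=[CH2:3])[O:8]C` it is bonded to C6, the carbon that also carries N1. C3-O8 breaks and O8-C6 forms. The reacting atoms C3, O8, C6 and C2 make a ring of four atoms at the saddle point.

B: How did the forecaster get from there to a barrier?

A: The forecaster reasoned that a migration inside a four-membered ring should be costly. It reasoned that an oxygen lone pair could begin bonding to C6 while the old bond to C3 was still partly intact, which should take something off that cost. The forecaster thought the central carbon C6 electrophilic, and it thought that this would help the oxygen attack. It expected a barrier above those of ordinary pericyclic steps and below that of a dissociation.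

B: And the geometry?

A: The forecaster expected the product to be the more stable side. It expected the breaking bond to be stretched only in part and the forming bond to be long. Of the two distances, the breaking one should be the shorter, in the forecaster's view. For the look of the transition state the guess was central.

Bond orders (Wiberg, IAO basis) and IAO charges are ours, at B3LYP-D3(BJ)/def2-SVP on the geometries of the RGD1 data set. The saddle point and the energies are that set's own: electronic energies at B3LYP-D3/TZVP in the gas phase, each side as the set optimised it. The set assigned the saddle point to this reaction with a trained classifier, and it reports no path followed from it at a DFT level. In the set the step runs the other way round, from the side told here as the product; the barrier at the set's level is counted from the set's own energies of the saddle point and of the side told here as the reactant.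

B: Begin with the bond that breaks. Where does it stand at the saddle point?

A: The optimised saddle point has a C3-O8 distance of 1.75 Å at the transition state. On that distance, the forecast of 1.95 Å for C3-O8 came out 0.20 Å too long.

B: And the new contact from oxygen to C6?

A: There the calculation finds an O8-C6 distance of 1.61 Å. The forecast of 2.05 Å for O8-C6 came out 0.44 Å too long. Side by side, O8-C6 at the transition state, 1.61 Å, is shorter than C3-O8, 1.75 Å. The forecaster's guess that the breaking bond would be the shorter did not hold.

B: Lengths are one measure. What do the bond orders show?

A: The two bonds to oxygen come with a C3-O8 bond order of 0.60 at the transition state and an O8-C6 bond order of 0.66. In the carbon frame there is a C3-C2 bond order of 1.24 beside a C2-C6 bond order of 1.34, and the bond to nitrogen has an N1-C6 bond order of 1.82.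

B: How far has each of the two oxygen bonds changed, as a share?

A: In shares, C3-O8 stands at 39% of its change in bond order, and O8-C6 stands at 61% of its change in bond order. Averaged, the two forming and breaking bonds have made 50% of their change in bond order on average. As to the position of the saddle point, the blind forecast that the transition state would be central holds: this is a central transition state.

B: Now the energies. How do the two sides compare?

A: The step comes with a -21.0 kcal/mol reaction energy. For the way back there is a 70.3 kcal/mol reverse barrier above the product.

B: And the forward climb?

A: The saddle point stands as a 49.3 kcal/mol barrier above the reactant. Regarding this height, the blind forecast of 38.0 kcal/mol for the barrier came out 11.3 kcal/mol too low.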